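The reactant `C[c:6]1[n:1][n:7][n:8](-c2cccc(Cl)c2)[n:3]1` is a five-membered ring made of C6 and four nitrogen atoms. A methyl group sits on C6, and a chlorophenyl ring sits on N8, with its chlorine meta to the ring nitrogen. The reaction as drawn is `C[c:6]1[n:1][n:7][n:8](-c2cccc(Cl)c2)[n:3]1>>C[C:6]#[N+:3][N-:8]c1cccc(Cl)c1.[N:1]#[N:7]`. C6-N1 and N8-N7 break, and N1 and N7 leave as dinitrogen. In the products, C6-N3 is drawn as a triple bond, and N7-N1 is the triple bond of dinitrogen. The step drawn here, read from left to right, is a loss of dinitrogen from a 2-substituted tetrazole to a nitrile imine.

The forecaster expected the methyl group on C6 to do little for the forming nitrile carbon. It reasoned that the aryl ring on N8 should carry the negative charge of the dipole into its pi system, and that the meta chlorine should lower the barrier a little. The forecaster judged that losing the stabilization of the ring and breaking two sigma bonds in one motion would cost more than the incipient triple bonds could repay at the saddle point. For the products, the forecaster reasoned that dinitrogen would bring a very strong triple bond, and that the nitrile imine would be a high-energy dipole. It concluded that the step should end uphill on the electronic surface.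

One saddle point can carry several barrier values, according to the level and the medium. Unless the sentence names something else, read every energy as electronic energy at ωB97M-V/def2-TZVP on geometries from B3LYP-D3(BJ)/def2-SVP in the gas phase and every barrier as measured from the minimum at the reactant end of the path. The calculation finds a barrier that comes to 45.8 kcal/mol in electronic energy above the minimum at the reactant end of the path at ωB97M-V/def2-TZVP//B3LYP-D3(BJ)/def2-SVP in the gas phase. The blind forecast of 40.0 kcal/mol for the barrier in electronic energy above the minimum at the reactant end of the path at ωB97M-V/def2-TZVP//B3LYP-D3(BJ)/def2-SVP in the gas phase lies 5.8 kcal/mol under the calculated value.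

The first thing to vary is the level of theory. Level after level on the same structures (the saddle point and the minima on both sides, from B3LYP-D3(BJ)/def2-SVP), the barrier in electronic energy above the minimum at the reactant end of the path in the gas phase reads 38.3 kcal/mol at B3LYP-D3(BJ)/def2-SVP, 44.4 kcal/mol at M06-2X/def2-TZVP, 44.4 kcal/mol at PBE0-D3(BJ)/def2-TZVP, 45.3 kcal/mol at ωB97X-D/6-311+G(d,p) and 45.8 kcal/mol at ωB97M-V/def2-TZVP. Set against the geometry's own level, going from B3LYP-D3(BJ)/def2-SVP to M06-2X/def2-TZVP//B3LYP-D3(BJ)/def2-SVP, in electronic energy in the gas phase, raises the barrier, counted from the minimum at the reactant end of the path, by 6.1 kcal/mol. In a second comparison, going from B3LYP-D3(BJ)/def2-SVP to PBE0-D3(BJ)/def2-TZVP//B3LYP-D3(BJ)/def2-SVP, in electronic energy in the gas phase, raises the barrier, counted from the minimum at the reactant end of the path, by 6.1 kcal/mol. In a third comparison, going from B3LYP-D3(BJ)/def2-SVP to ωB97X-D/6-311+G(d,p)//B3LYP-D3(BJ)/def2-SVP, in electronic energy in the gas phase, raises the barrier, counted from the minimum at the reactant end of the path, by 7.0 kcal/mol.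

Solvent models come next. With acetonitrile as the medium, going from the gas phase to a conductor-like polarizable continuum model of acetonitrile at B3LYP-D3(BJ)/def2-SVP, in electronic energy, moves the barrier, counted from the minimum at the reactant end of the path, by 0.7 kcal/mol: the two values count as about the same. For the second model of acetonitrile, going from the gas phase to the SMD (solvation model based on density) continuum model of acetonitrile at B3LYP-D3(BJ)/def2-SVP, in electronic energy, raises the barrier, counted from the minimum at the reactant end of the path, by 1.5 kcal/mol. With toluene as the medium, going from the gas phase to a conductor-like polarizable continuum model of toluene at B3LYP-D3(BJ)/def2-SVP, in electronic energy, moves the barrier, counted from the minimum at the reactant end of the path, by 0.5 kcal/mol: the two values count as about the same. For the second model of toluene, going from the gas phase to the SMD (solvation model based on density) continuum model of toluene at B3LYP-D3(BJ)/def2-SVP, in electronic energy, raises the barrier, counted from the minimum at the reactant end of the path, by 1.2 kcal/mol.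

The path ends with a reaction energy of 17.2 kcal/mol in electronic energy between the minima at the two ends of the path at B3LYP-D3(BJ)/def2-SVP in the gas phase. It also has a reaction energy of 18.9 kcal/mol in electronic energy between the minima at the two ends of the path at ωB97M-V/def2-TZVP//B3LYP-D3(BJ)/def2-SVP in the gas phase. The blind forecast of 9.0 kcal/mol for the reaction energy in electronic energy between the minima at the two ends of the path at ωB97M-V/def2-TZVP//B3LYP-D3(BJ)/def2-SVP in the gas phase lies 9.9 kcal/mol under the calculated value.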